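`O=[S:9]1(=O)[CH2:3][CH:7]=[CH:8][C@@H:5]1C1CCC1`

A: C3-S9 and C5-S9 both break, and S9 leaves with its two oxygens. C3-C7 rises to a double bond, C8-C5 rises to a double bond, and C7-C8 drops to a single bond.

B: Starting from what, and ending where?

A: The reactant `O=[S:9]1(=O)[CH2:3][CH:7]=[CH:8][C@@H:5]1C1CCC1` is a five-membered ring with a sulfone unit and a cyclobutyl group on a carbon next to sulfur. It comes apart into `O=S=O` and the diene `C=C/C=C\C1CCC1`.

B: Then the open question is how high the saddle point lies. And is "the barrier" one number, or does it depend on which energy we quote and where we start counting?

A: Let us fix the terms. Barriers are counted from the reactant at its lowest located minimum; unless something else is named they are given in electronic energy, in the gas phase, at ωB97M-V/def2-TZVP//B3LYP-D3(BJ)/def2-SVP.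

B: On those terms, what comes out for this extrusion?

A: For the loss of S9 the calculation has a barrier of 37.3 kcal/mol in electronic energy above the reactant at its lowest located minimum at ωB97M-V/def2-TZVP//B3LYP-D3(BJ)/def2-SVP in the gas phase.

B: That is the bare electronic energy of the structures. What comes once vibrations enter?

A: Next on the ladder comes a barrier of 35.4 kcal/mol in electronic energy with zero-point energy above the reactant at its lowest located minimum at ωB97M-V/def2-TZVP//B3LYP-D3(BJ)/def2-SVP in the gas phase.

B: And enthalpy?

A: There the extrusion carries a barrier of 35.7 kcal/mol in enthalpy above the reactant at its lowest located minimum at ωB97M-V/def2-TZVP//B3LYP-D3(BJ)/def2-SVP in the gas phase.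

B: Free energy?

A: The same saddle point stands at a barrier of 34.9 kcal/mol in free energy (harmonic, 1 atm) above the reactant at its lowest located minimum at ωB97M-V/def2-TZVP//B3LYP-D3(BJ)/def2-SVP in the gas phase.

B: That one treats every vibration as harmonic. What about the soft ones?

A: Low modes after Grimme means that each vibration's entropy lies between that of a harmonic oscillator and that of a free rotor, closer to the rotor the softer the vibration, while zero-point energy and enthalpy stay harmonic.

B: What does that treatment give for this saddle point?

A: It brings a barrier of 34.8 kcal/mol in free energy (low modes after Grimme, 1 atm) above the reactant at its lowest located minimum at ωB97M-V/def2-TZVP//B3LYP-D3(BJ)/def2-SVP in the gas phase.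

B: And a change of standard state?

A: With harmonic modes the extrusion has a barrier of 34.9 kcal/mol in free energy (harmonic, 1 M) above the reactant at its lowest located minimum at ωB97M-V/def2-TZVP//B3LYP-D3(BJ)/def2-SVP in the gas phase. With the Grimme treatment the same change gives a barrier of 34.8 kcal/mol in free energy (low modes after Grimme, 1 M) above the reactant at its lowest located minimum at ωB97M-V/def2-TZVP//B3LYP-D3(BJ)/def2-SVP in the gas phase.

B: Every count so far starts at the reactant at its lowest located minimum. The path also has a minimum at its reactant end. What does a count from there give?

A: From that point the extrusion shows a barrier of 37.3 kcal/mol in electronic energy above the minimum at the reactant end of the path at ωB97M-V/def2-TZVP//B3LYP-D3(BJ)/def2-SVP in the gas phase.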